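Trust the drawing and nothing beyond it, at least to begin with. The step as drawn is `CC(=O)[C:1]#[N+:2][N-:8]C.C[C:6](c1ccoc1)=[O:9]>>CC(=O)[C:1]1=[N:2][N:8](C)[C@:6](C)(c2ccoc2)[O:9]1`. On the left stands C1, which carries an acetyl group and is bound by a triple bond to N2; N2 bears a formal positive charge. N2 is bonded to N8, which bears the formal negative charge and a methyl group. In the other molecule, C6 carries a methyl group and a furan ring and is double-bonded to O9. As drawn, from left to right, this step is a 1,3-dipolar cycloaddition of a nitrile imine to a carbonyl group.

Which bonds must change? C1-O9 forms and N8-C6 forms, so two bonds form and a ring closes through C1, N2, N8, C6 and O9. O9-C6 drops to a single bond, and C1-N2 is drawn triple on the left and double on the right. The drawn product holds this new ring of five atoms, with the acetyl group on C1 and the methyl group on N8. C6 ends up with bonds to N8, O9, a methyl group and the furan ring. The furan ring and both methyl groups stand outside the new ring.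

A drawing holds no energy and no distance; those have to come from the calculation. Unless something else is named, barriers are counted from the complex of the two partners and given in electronic energy, in the gas phase, at B3LYP-D3(BJ)/def2-SVP. Charges are IAO charges and bond orders are Wiberg bond orders in the IAO basis.

Where on the path does the transition state lie? The transition state is reached at 41% of the stretch of the path in which the bonds change. What do the pairs C1 and O9, N8 and C6 look like at that spot? At 41% of the stretch of the path in which the bonds change, the electronic energy at B3LYP-D3(BJ)/def2-SVP in the gas phase is 11.0 kcal/mol above the complex of the two partners, with C1-O9 at 2.04 Å (bond order 0.27), N8-C6 at 2.23 Å (0.24). How high is the climb from the complex, and what does a second level make of it? The climb comes out as an 11.0 kcal/mol barrier at B3LYP-D3(BJ)/def2-SVP in the gas phase, in electronic energy, above the complex of the two partners, beside a 13.4 kcal/mol barrier at ωB97M-V/def2-TZVP//B3LYP-D3(BJ)/def2-SVP in the gas phase, in electronic energy, above the complex of the two partners.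

Early or late, then, for the two bonds that form? At the transition state the two forming bonds stand, on average, at 26% of their change in bond order; under 40% counts as early and over 60% as late, so it is early; the per cent of the stretch measures something else, the place on the way. The path has a single stage.

And what of C1-O9 and N8-C6 further along the path? At 74% of the stretch of the path in which the bonds change, the electronic energy at B3LYP-D3(BJ)/def2-SVP in the gas phase is 3.8 kcal/mol below the complex of the two partners, with C1-O9 at 1.61 Å (bond order 0.76), N8-C6 at 1.93 Å (0.59). At 74% of that stretch the path is not yet at its end: the energy there lies 30.9 kcal/mol above the minimum at the product end of the path. The step as drawn has a -34.7 kcal/mol reaction energy at B3LYP-D3(BJ)/def2-SVP in the gas phase, in electronic energy, between the minima at the two ends of the path.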